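`[CH:3]#[N+:9][O-:7].CC[C:5](C)=[CH2:2]`

The ring in which the bonds change at the saddle point of this step has five atoms, C3, N9, O7, C5 and C2, and they come from two molecules: `[CH:3]#[N+:9][O-:7].CC[C:5](C)=[CH2:2]>>CC[C@@:5]1(C)[O:7][N:9]=[CH:3][CH2:2]1`. Three of them belong to `[CH:3]#[N+:9][O-:7]`, a nitrile oxide in which C3 carries one hydrogen and is triple-bonded to N9, N9 bears a formal positive charge and is single-bonded to O7, and O7 bears a formal negative charge. The other two belong to `[CH2:2]=[C:5](C)CC`, an alkene whose C2 is a methylene end and whose C5 carries a methyl group and an ethyl group. C3 and O7 are the two ends of the chain, and C2 and C5 are the two ends of the double bond, so two new bonds can tie the molecules into one ring. The product as drawn, `CC[C@:5]1(C)[CH2:2][CH:3]=[N:9][O:7]1`, answers which end goes where: C3 is bonded to the methylene carbon C2, and O7 to C5, the carbon with the methyl and ethyl groups. Two bonds form, then: C3-C2 and O7-C5. The old bonds change around them: C3-N9, a triple bond in the reactant, is a double bond in the product, and C2-C5, a double bond in the alkene, drops to a single bond. N9-O7 is drawn as a single bond on both sides, and the product bears no formal charges. C5 ends up bonded to four different groups, O7, C2, the methyl group and the ethyl group, so the product is drawn with a defined stereocentre there. No hydrogen moves in this step: C3 keeps its one and C2 its two. Every atom of both molecules stands in the product.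

No structure was relaxed in a solvent: each number there rests on single points at the gas-phase geometries and is set against the gas phase; energies are electronic, at B3LYP-D3(BJ)/def2-SVP, the barrier counted from the complex of the two partners; 0.5 kcal/mol or less counts as about the same. The calculation finds a barrier of 13.9 kcal/mol in the gas phase for this addition. With the conductor-like model, acetonitrile raises the barrier by 0.7 kcal/mol; toluene raises it by 0.4 kcal/mol: the second counts as about the same as in the gas phase. With SMD, acetonitrile raises the barrier by 0.5 kcal/mol; toluene raises it by 0.3 kcal/mol: both count as about the same as in the gas phase. For each solvent the two continuum models, the conductor-like one and SMD, give barriers within 0.5 kcal/mol of each other. Charges are IAO charges. The labelled atoms are C3, N9 and O7 of the nitrile oxide and C2 and C5 of the alkene, and at them C3-C2 forms, O7-C5 forms, C3-N9 drops to a double bond and C2-C5 drops to a single bond. At the transition state the labelled atoms bear 0.16 e less charge, signs aside, than at the reactant end of the path. In every 100 steps computed alike whose labelled atoms bear over 0.10 e less charge, signs aside, at the transition state, acetonitrile in the conductor-like model lowers the barrier in 31, raises it in 34 and leaves it about the same in 35: this step belongs to the 34 with the higher barrier; in SMD acetonitrile leaves this step's barrier about the same.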